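`COC(=O)C[S@@:8](=O)[O:7][CH2:4][CH:2]=[C:6](C)C`

At the transition state five reacting atoms form the ring in which the bonds change, S8, O7, C4, C2 and C6, in the reaction `COC(=O)C[S@@:8](=O)[O:7][CH2:4][CH:2]=[C:6](C)C>>COC(=O)C[S:8](=O)(=[O:7])[C:6](C)(C)[CH:2]=[CH2:4]`. The step drawn here, read from left to right, is a [2,3] rearrangement of an allyl sulfinate to an allyl sulfone.

Which bonds have to change? As drawn, C6-S8 forms and C4-O7 breaks. C6-C2 drops to a single bond, while C2-C4 and O7-S8 each rise to a double bond. Which groups sit on these atoms? C6 carries two methyl groups, C2 carries one hydrogen, and C4 is a methylene end bound to O7. Besides O7, S8 holds a second oxygen and a methylene bound to the ester group.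

How long are the two bonds at the saddle point? The optimised structure has C6-S8 at 2.66 Å and C4-O7 at 2.12 Å at the transition state. For scale, the path contains C4-O7 at 1.44 Å at the reactant end of the path and C6-S8 at 1.88 Å at the product end of the path.

How far has each bond come, and does one run ahead of the other? The charges are IAO charges and the bond orders are of Wiberg's kind, in the IAO basis, at B3LYP-D3(BJ)/def2-SVP. In the calculation, C4-O7 has made 66% of its change in bond order at the transition state, and C6-S8 has made 20% of its change in bond order. As for the sequence, along the path C6-S8 lags behind C4-O7. Is there an intermediate stage between the two changes? Along the path the bonds change in one stage.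

Which bond carries the motion across the saddle point? The structure has a single imaginary frequency of 266i cm-1. C4-O7 makes up 92% of the stretching of the two forming and breaking bonds in the imaginary mode, and C6-S8 makes up 8% of the stretching of the two forming and breaking bonds in the imaginary mode.

Where does electron density go as the ring reorganises? O7 carries -0.58 e on O7 at the reactant end of the path and -0.78 e on O7 at the transition state. On the other side of the ring, the path has 0.06 e on C6 at the reactant end of the path and 0.12 e on C6 at the transition state.

Where between reactant and product does this point lie? The two forming and breaking bonds have made 43% of their change in bond order on average, and the saddle point is central.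

How high is the climb to it? Unless the sentence names something else, read every energy as electronic energy at ωB97X-D/def2-SVP on geometries from B3LYP-D3(BJ)/def2-SVP in the gas phase and every barrier as measured from the minimum at the reactant end of the path. The calculation gives a 35.9 kcal/mol barrier in electronic energy above the minimum at the reactant end of the path at ωB97X-D/def2-SVP//B3LYP-D3(BJ)/def2-SVP in the gas phase.

Where does the step end? The sulfone closes the path with a 2.5 kcal/mol reaction energy in electronic energy between the minima at the two ends of the path at ωB97X-D/def2-SVP//B3LYP-D3(BJ)/def2-SVP in the gas phase. Oxidised sulfur needs a larger basis than def2-SVP. On the same geometries the more reliable ωB97M-V/def2-TZVP gives this step a barrier of 31.5 kcal/mol and a reaction energy of -7.8 kcal/mol. In electronic energy the step is therefore downhill, not uphill.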